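`[Rh+2:5]<-1<-2<-3<-4([O:4]C(C)=[O:3])(<-[n:1]5nc(ccc5-c5[cH:6]c6c(cccc6)o5)N5[C@H](CC[C@H]5C)C)<-[cH]5[cH-]1[cH]4[cH]3[cH]25`

I begin with what stays. The benzofuran stays, the pyridazine stays, and the pyrrolidine with its methyl groups stays on that pyridazine. The ring on top of the metal stays too, and N1 holds Rh5 on both sides. The step reads: `[Rh+2:5]<-1<-2<-3<-4([O:4]C(C)=[O:3])(<-[n:1]5nc(ccc5-c5[cH:6]c6c(cccc6)o5)N5[C@H](CC[C@H]5C)C)<-[cH]5[cH-]1[cH]4[cH]3[cH]25>>[Rh+2:5]<-1<-2<-3<-4<-5(<-[O:4]=C([OH:3])C)([c:6]6c7c(cccc7)oc6-c6[n:1]5nc(N5[C@@H](C)CC[C@H]5C)cc6)<-[cH]5[cH-]4[cH]3[cH]2[cH]15`

The drawing shows a metalation of an aromatic carbon by rhodium, with the proton passed to a bound carboxylate. As drawn, Rh5-C6 and H6-O3 form, and C6-H6 breaks. The energies and coordinates stem from OrbMol v2, which is a neural network potential. The ligands on Rh5 at the start include cyclopentadienyl and acetate. At the start C6 is within reach of Rh5, a contact that is not drawn. The benzofuran joins the pyridazine through its carbon next to the ring oxygen. C6 is the neighbour of that carbon. The new ring is five-membered, with Rh5, N1 and C6 in it. At the end O4 sits on the metal as the carbonyl oxygen of acetic acid. The start is the form with one carboxylate arm free, and the cost of getting there from the chelate is left out. The system is a singly charged cation, treated without a counterion.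

The forecaster had the structures, the kind of step and a remark on the starting form, and no number. It judged the plain ring on a cationic rhodium centre to make the metal more electrophilic than a permethylated ring would, and it took N1 as the anchor, with Rh5-C6 closing a five-membered metallacycle with little strain. It saw C6 as the nucleophilic position of the benzofuran, helped by the ring oxygen, and it read the start as pre-organised, with the arene partly donating to rhodium, C6-H6 somewhat acidified and O3 waiting nearby. It pictured a concerted six-membered proton transfer, with O3 swinging onto H6 while rhodium held C6, and it reasoned that the costly opening of a site had already been paid, which pointed to a modest barrier. It gave the amino group on the pyridazine only a minor role, through stronger donation from nitrogen. It weighed the rhodium-aryl bond and the acetic acid held through O4 against the lost carboxylate-metal and carbon-hydrogen bonds, called the exchange roughly thermoneutral, and leaned slightly downhill for the chelate and the neutral acid. At the saddle it pictured Rh5-C6 nearly formed and C6-H6 well stretched, with the proton about midway but still nearer carbon.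

Now the calculation. I follow the metal first. Rh5-C6 passes from 2.39 Å before the step to 2.16 Å in the transition structure and to 2.02 Å after the step. The guess of 2.16 Å for Rh5-C6 at the saddle point met the computed value. Then the hydrogen. C6-H6 is 1.08 Å before the step and 1.26 Å in the transition state. For C6-H6 in the transition state the guess came to 1.33 Å, 0.07 Å too long. H6-O3 is 1.38 Å at the saddle and 0.98 Å after the step. Then the bonds that stay on the metal. Rh5-O4 goes from 2.03 Å before the step to 2.07 Å at the saddle point and to 2.14 Å after the step. Rh5-N1 stands at 2.08 Å at the saddle point, against 2.08 Å before the step and 2.09 Å after the step. Now the angles. The angle C6-H6-O3 measures 176° in the transition structure. At the saddle point the angle N1-Rh5-C6 is 80°, after the step 79°. The angle O4-Rh5-C6 is 96° in the transition state.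

Last, the energies. OrbMol v2 approximates ωB97M-V/def2-TZVPD, and a small network trained at this level on similar steps corrected its electronic energies. I keep this in view: electronic energies contain no zero-point energy, and a hydrogen moves in this step. Energies are gas-phase electronic energy, measured from the starting form. I read a saddle point 8.8 kcal/mol above the start. The barrier comes from a single initial conformer. The guess of 9.0 kcal/mol for the barrier was 0.2 kcal/mol too high. The end lies 7.2 kcal/mol below the start. The forecast of -3.0 kcal/mol for the end minus the start ended up 4.2 kcal/mol too high. I also get a barrier of 16.0 kcal/mol for the way back.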